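Which bonds change in this step, how high is its barrier in two kinds of calculation, and what allowance does its class give for a next step of that class?

In the structures as drawn, `CC(=O)[N-:6]/[N+:4](C)=[N:9]/C.C[C:5]#[CH:8]>>CC(=O)[N:6]1[N:4](C)[N:9](C)[C:5](C)=[CH:8]1`, an acetyl group sits on N6, a methyl group on N9 and another methyl group on N4, the central atom of the chain of three nitrogen atoms; on the alkyne, a methyl group sits on C5 and a hydrogen on C8. As drawn, from left to right, this step is a 1,3-dipolar cycloaddition of an azimine to an alkyne.

The first molecule, `C/[N:9]=[N+:4](\C)[N-:6]C(C)=O`, is an open chain in which N6 carries the formal negative charge and N4 the formal positive charge, with a double bond joining N4 and N9. The carbonyl carbon of the acetyl group is attached directly to N6. The second molecule, `[CH:8]#[C:5]C`, is propyne, a terminal alkyne whose carbon atoms C5 and C8 are joined by a triple bond. The two ends of the nitrogen chain, N6 and N9, are the atoms that bond to the alkyne. Two bonds form: N9-C5 joins the methyl-bearing end of the chain to the methyl-bearing alkyne carbon, and N6-C8 joins the acetyl-bearing end to the alkyne carbon that bears the hydrogen. N9-N4 drops to a single bond, and C5-C8 drops from a triple to a double bond. N4-N6 is drawn as a single bond on both sides of the arrow. The product, `CC(=O)N1C=C(C)N(C)N1C`, is neutral as drawn, and new in it is a five-membered ring of three nitrogen atoms and two carbon atoms, in which every ring atom keeps the group it brought.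

Counted from the separated molecules: electronic energies, gas phase, geometries from B3LYP-D3(BJ)/def2-SVP throughout. This step's barrier is 16.2 kcal/mol at B3LYP/def2-SVP and 8.2 kcal/mol at B3LYP-D3(BJ)/def2-SVP: it moves by -8.0 kcal/mol. Of its class 255 steps are computed alike: for them that move has a median of -8.8 kcal/mol, and eight of ten lie between -10.2 kcal/mol and -7.4 kcal/mol: this step lies inside that span. Add the class's median to a barrier at B3LYP/def2-SVP: in eight of ten or more of these steps the sum lay within 1.4 kcal/mol of the barrier at B3LYP-D3(BJ)/def2-SVP; on a next step of the class allow for as much. Tried on this step: 7.4 kcal/mol expected, 8.2 kcal/mol found at B3LYP-D3(BJ)/def2-SVP: off by 0.8 kcal/mol, inside the allowance.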